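`CO[C:4](=[CH2:6])[CH2:9][O:1][C:7](OC)=[S:5]`

Which groups sit on or next to the reacting atoms? A methoxy group sits on C4, the carbon between the two methylene carbons C6 and C9, and a second methoxy group sits on C7, the carbon bonded to both O1 and S5, in the reaction as drawn: `CO[C:4](=[CH2:6])[CH2:9][O:1][C:7](OC)=[S:5]>>CO[C:4]([CH2:6][S:5][C:7](OC)=[O:1])=[CH2:9]`.

The step drawn here, read from left to right, is a [3,3] rearrangement of an O-allylic thiono compound to the S-allylic thiolo compound, drawn as one step.

What is each molecule? The reactant links the three-carbon chain through C9 and O1 to C7, with S5 as the terminal atom on C7. The product links the same chain through C6 and S5 to C7, with O1 as the terminal atom on C7.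

Which bonds change? S5-C6 forms and O1-C9 breaks. C7-O1 rises to a double bond, and S5-C7 drops to a single bond. C9-C4 rises to a double bond, and C4-C6 drops to a single bond.

What shape do the reacting atoms take at the saddle point? There, O1, C9, C4, C6, S5 and C7 form a ring of six atoms, and the ring is a chair.

Every barrier here is an electronic energy at B3LYP-D3(BJ)/def2-SVP; a solvent model enters by single points alone, on the geometries optimised in the gas phase; each barrier stands above the reactant at its lowest located minimum. The barrier of this step is 30.0 kcal/mol in the gas phase, 27.6 kcal/mol in a conductor-like polarizable continuum model of acetonitrile; that makes a shift of -2.4 kcal/mol. Among the steps counted for the class, 367 in all, a median shift of -1.6 kcal/mol is found, and a span of -2.5 kcal/mol to -0.5 kcal/mol for eight of ten; this step belongs to those counted and lies within that span. As for a further step of this class, the barrier in the conductor-like model of acetonitrile is estimated as the one in the gas phase less 1.6 kcal/mol, plus or minus 1.1 kcal/mol, the farthest that the span runs from its median; the margin tells how well the one medium's barrier can stand in for the other's, nothing on the continuum model's accuracy; with 1.1 kcal/mol of margin on 1.6 kcal/mol, eight cases of ten share the sign of the shift, while its size runs from -2.5 kcal/mol to -0.5 kcal/mol. Worked through for this step, 30.0 kcal/mol less 1.6 kcal/mol equals 28.4 kcal/mol; computed in the conductor-like model of acetonitrile, the barrier is 27.6 kcal/mol, and that leaves 0.8 kcal/mol, inside the margin; the barrier in the gas phase, left as it is, lies 2.4 kcal/mol from the value computed in the conductor-like model of acetonitrile.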